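`Fc1ccccc1[C:5]#[N+:7][S-:6].c1coc([CH:2]=[CH2:4])n1>>Fc1ccccc1[C:5]1=[N:7][S:6][C@@H:2](c2ncco2)[CH2:4]1`

`CCC[C:5]#[N+:7][S-:6].c1coc([CH:2]=[CH2:4])n1>>CCC[C:5]1=[N:7][S:6][C@H:2](c2ncco2)[CH2:4]1`

The two reactions shown share their class: either one, taken from left to right as drawn, is a 1,3-dipolar cycloaddition of a nitrile sulfide to an alkene.

The single change between the two structures is the group on C5: the 2-fluorophenyl member carries a 2-fluorophenyl ring there, the propyl member a propyl chain. The left-hand side of each reaction holds two molecules. One is the nitrile sulfide, in which C5 is triply bonded to N7 and N7 is bonded to S6, with a formal positive charge on N7 and a formal negative charge on S6. The other is the alkene, with a double bond between C2 and C4; C2 bears an oxazole ring, attached through the ring carbon that lies between nitrogen and oxygen, and C4 is a methylene end. The right-hand side of each reaction is one molecule with a five-membered ring. That ring runs through C5, N7, S6, C2 and C4 and closes at C5. In both members, the new bonds are C5-C4 and S6-C2. C4-C2 drops to a single bond. C5-N7, triple on the left-hand side, is a double bond on the right-hand side. The formal charges on N7 and S6 are gone. The changed group is bonded directly to C5 on both sides, and C5 is an atom whose bonds change. On the right-hand side, the group is a substituent of the ring at C5, the ring atom between N7 and C4.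

The four reaction energies are electronic energies, computed at B3LYP-D3(BJ)/def2-SVP; both reaction energies are defined alike: the difference between the separate, relaxed molecules of the two sides, with the left-hand side subtracted; the four numbers rest on the structures optimised in the gas phase; which member has the lower, that is the more negative, reaction energy is said only for differences above 1.0 kcal/mol. For the reaction energy in the gas phase the calculation returns -42.2 kcal/mol for the 2-fluorophenyl member and -41.8 kcal/mol for the propyl member; with a difference of 0.4 kcal/mol no lower member is named. The reaction energies in a conductor-like polarizable continuum model of acetonitrile are -39.8 kcal/mol (the 2-fluorophenyl member) and -37.8 kcal/mol (the propyl member); the 2-fluorophenyl member's reaction energy is the lower of the two, by 2.0 kcal/mol. Subtracting the 2-fluorophenyl member's reaction energy from the propyl member's gives the energy of a formal exchange: the propyl member's reaction forwards, the 2-fluorophenyl member's backwards. Between the gas phase and the conductor-like model of acetonitrile the shifts in reaction energy are +2.4 kcal/mol for the 2-fluorophenyl member, +4.0 kcal/mol for the propyl member; with its sign, the difference is +0.4 kcal/mol before and +2.0 kcal/mol after the change, 1.6 kcal/mol apart. In this class, where 1,131 pairs of 621 reactions are counted, one reaction energy shifts by 2.7 kcal/mol and a pair's difference by 0.8 kcal/mol (median sizes); in eight pairs out of ten the difference changes by 1.6 kcal/mol at most; of 879 pairs with a lower member in the gas phase, that member is still the lower in the conductor-like model of acetonitrile in 811, the other one in 2, and the call is too close in 66; this pair is one of the pairs counted for the class. If a pair is a new one of this class, the difference in the gas phase serves as the estimate in the conductor-like model of acetonitrile, to within 1.6 kcal/mol eight times out of ten; the ranking is kept in 811 of 879 ranked pairs; single reaction energies are shifted at least twice as much, 2.7 kcal/mol against 0.8 kcal/mol in the median; what is measured is the change of medium, not the error of the continuum model. In this pair the difference changes by 1.6 kcal/mol, within the rule's 1.6 kcal/mol; the call is too close in the gas phase; in the conductor-like model of acetonitrile the lower reaction energy belongs to the 2-fluorophenyl member.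

How often such an estimate holds was counted on some computed cases of the class; for further cases it may hold less often.

On the same geometries the more reliable ωB97M-V/def2-TZVP gives gas-phase reaction energies of -51.1 kcal/mol for the 2-fluorophenyl member and -48.5 kcal/mol for the propyl member. By those values the 2-fluorophenyl member has the lower reaction energy.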